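The 4-acetylphenyl member: `CC(=O)c1ccc([C:6](=O)[O:2]/[CH:9]=[CH:3]\[C:4](C)=[O:5])cc1>>CC(=O)c1ccc([C:6](=O)[O:5]/[C:4](C)=[CH:3]\[CH:9]=[O:2])cc1`

The cyclopropyl member: `C[C:4](=[O:5])/[CH:3]=[CH:9]\[O:2][C:6](=O)C1CC1>>C/[C:4]([O:5][C:6](=O)C1CC1)=[CH:3]/[CH:9]=[O:2]`

Each of the two reactions drawn here, read from left to right, is a 1,5-shift of an acyl group between the two oxygens of an enol ester of a 1,3-dicarbonyl compound.

The single change between the two structures is the group on C6: a 4-acetylphenyl group in the 4-acetylphenyl member, a cyclopropyl group in the cyclopropyl member. The 4-acetylphenyl group is a benzene ring joined to C6 through one ring carbon, with an acetyl group para to that carbon; the cyclopropyl group is joined to C6 through one carbon of its ring. The remainder of the two reactants is identical: C6 carries its carbonyl oxygen and is bonded through O2 to C9, C9 is double-bonded to C3, C3 is bonded to C4, and C4 carries a methyl group and the ketone oxygen O5.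

In both reactions O5-C6 forms and O2-C6 breaks in the same step, while C6 stays bonded to its carbonyl oxygen and to the varied group. That group sits directly on the atom that gains one bond and loses another; none of its own atoms gains or loses a bond, and the acetyl group on the benzene ring is untouched as drawn. Along the chain, C4-C3 rises to a double bond and C9-O2 rises to a double bond, while O5-C4 drops to a single bond and C3-C9 drops to a single bond. Each product is again an enol ester: O5 carries the acyl group and stands on C4, which keeps its methyl group, and C9 is now an aldehyde carbon bearing O2.

One set of geometries, from B3LYP-D3(BJ)/def2-SVP, serves both kinds of energy, and the harmonic frequencies come from there too; for either member a barrier is the height above the reactant at its lowest located minimum; the numbers compared are barriers at B3LYP-D3(BJ)/def2-SVP in the gas phase; no lower barrier is named where the two lie within 1.0 kcal/mol; 298.15 K and 1 atm, ideal gas, are the conditions of the free energies.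

The 4-acetylphenyl member's barrier stands at 18.9 kcal/mol and the cyclopropyl member's at 17.2 kcal/mol in electronic energy: the two lie 1.7 kcal/mol apart, and the cyclopropyl member has the lower barrier.

The barriers in free energy are 18.9 kcal/mol for the 4-acetylphenyl member and 17.5 kcal/mol for the cyclopropyl member; between the two lies a gap of 1.4 kcal/mol, the cyclopropyl member being the lower.

The 4-acetylphenyl member's barrier moves by 0.0 kcal/mol from electronic energy to free energy, the cyclopropyl member's by +0.3 kcal/mol: the gap (the cyclopropyl member's barrier less the 4-acetylphenyl member's) goes from -1.7 kcal/mol to -1.4 kcal/mol and so moves by 0.3 kcal/mol.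

Over 311 counted pairs, made of 235 reactions of this class, by size, the median move is 0.6 kcal/mol for a barrier and 0.4 kcal/mol for a gap, and eight gaps of ten move by 0.7 kcal/mol or less; where the gap is called in electronic energy, in 175 pairs, the order holds in free energy in 148, turns in none and is too close to call in 27; the count takes in this pair too.

Turning to a further pair of the class, carry the gap over from electronic energy to free energy unchanged and allow 0.7 kcal/mol, which covers eight cases of ten; the barriers themselves move somewhat further: 0.6 kcal/mol in the median against 0.4 kcal/mol, less than twice as far; none of these numbers says how accurate the harmonic treatment is.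

Worked on this pair: a move of 0.3 kcal/mol, within the allowance of 0.7 kcal/mol; the order of the two holds, with the cyclopropyl member the lower in electronic energy as in free energy.

How often such an estimate holds was counted on some computed cases of the class; for further cases it may hold less often.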